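The bonds to be made and broken in this step are those marked in the labelled reaction `C[C:6](O)([C-:1]=[NH2+:8])[C:9](N)=O>>C/[C:6](O)=[C:1](/[C:9](N)=O)[NH2:8]`. The steps of one class all share one pattern of changing bonds between the same elements; in this step a carbon-carbon bond forms, a carbon-carbon bond breaks, a carbon-carbon single bond becomes a double bond and a carbon-nitrogen double bond becomes a single bond; the members are steps that start from one molecule, taken from a public data set and computed anew. For the class it counts which bonds change and which of them share an atom, nothing else in the molecule; no member has more than 10 non-hydrogen atoms. C9-C1 forms and C9-C6 breaks, and C9, the carbonyl carbon of the carboxamide group, passes from C6 to the neighbouring carbon C1 within a single molecule. In the reactant, C6 is a quaternary carbon that bears a methyl group, a hydroxyl group, the carboxamide group through C9, and C1. C1 carries no hydrogen: it is bonded to C6 and, by a double bond, to N8, and it bears a formal negative charge. N8 bears two hydrogens and a formal positive charge, which makes the reactant a neutral molecule with opposite formal charges on two adjacent atoms. At the saddle point, C9, C1 and C6 form a three-membered ring, and N8 lies outside it. The product is an open-chain molecule with no formal charges, and its new feature is the double bond between C1 and C6. C6 now bears the methyl and hydroxyl groups, while C1 bears the carboxamide group through C9 and an amino group, N8, held by a single bond. The geometries come from B3LYP-D3(BJ)/def2-SVP; the barriers, electronic energies in the gas phase, count from the minimum at the reactant end of the path. From B3LYP-D3(BJ)/def2-SVP to ωB97M-V/def2-TZVP this step's barrier goes from 31.4 kcal/mol to 34.4 kcal/mol: by +3.0 kcal/mol. For that change the class's median is +3.5 kcal/mol over 137 steps computed alike; eight of ten lie between +1.8 kcal/mol and +5.4 kcal/mol; this step lies inside that span. What carries over to a next step computed alike is the barrier at B3LYP-D3(BJ)/def2-SVP plus the class's median, with an allowance of 1.9 kcal/mol, as an estimate of the barrier at ωB97M-V/def2-TZVP: it held in eight of ten or more of these steps. This step's own barriers, 31.4 kcal/mol at B3LYP-D3(BJ)/def2-SVP and 34.4 kcal/mol at ωB97M-V/def2-TZVP, differ by 3.0 kcal/mol; the class's median added gives a sum of 34.9 kcal/mol, 0.5 kcal/mol away: within the allowance. The 137 steps counted include this step.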